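In `CS[CH:1]=[C:2]=O.CC(C)(C)OC[CH:6]=[O:7]>>CS[C@H:1]1[C:2](=O)[O:7][C@H:6]1COC(C)(C)C` the bonds to be made are C1-C6 and C2-O7, and the bonds to be reduced from double to single are C1-C2 and C6-O7.

As drawn, from left to right, this step is a [2+2] cycloaddition of a ketene with a carbonyl compound to a beta-lactone.

The ketene `CS[CH:1]=[C:2]=O` contains a chain of three atoms joined by two double bonds: C1, C2 and the ketene oxygen. C1 is the terminal carbon of that chain. It carries one hydrogen and a methylthio group, so a sulfur atom stands directly on this reacting carbon. C2 is the central carbon of the chain. It is doubly bonded to C1 on one side and to the ketene oxygen on the other, and it carries no hydrogen and no further group. The aldehyde `CC(C)(C)OC[CH:6]=[O:7]` supplies the second double bond, C6-O7. C6 carries one hydrogen and a tert-butoxymethyl group, in which a methylene unit stands next to C6, followed by an ether oxygen and then a tert-butyl group. O7 is the carbonyl oxygen of the aldehyde and has no other substituent.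

The step joins the two molecules at both ends of these double bonds. The new bond C1-C6 links the sulfur-bearing carbon of the ketene to the aldehyde carbon. The new bond C2-O7 links the central ketene carbon to the aldehyde oxygen. C1-C2 drops to a single bond, and C6-O7 drops to a single bond. All atoms of both reactants end up in the product `CS[C@H:1]1[C:2](=O)[O:7][C@H:6]1COC(C)(C)C`, which holds a four-membered ring made up of C1, C2, O7 and C6, in that sequence around the ring. The ketene oxygen stays on C2 as a carbonyl oxygen outside the ring, so C2 becomes the carbonyl carbon of a cyclic ester and O7 its ring oxygen. C1 keeps its hydrogen and its methylthio group, and C6 keeps its hydrogen and its tert-butoxymethyl group, so the two substituents end up on neighbouring ring carbons joined by the new bond. The product as drawn has two stereocentres, at C1 and at C6.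

A bond's progress is the share made of its change in Wiberg bond order from end to end of the path; the energies, electronic, in the gas phase, at B3LYP-D3(BJ)/def2-SVP, count from the complex of the two partners.

The step has a barrier of 21.1 kcal/mol and a reaction energy of -26.7 kcal/mol.

The saddle point has C1-C6 at 2.27 Å (bond order 0.28) and C2-O7 at 1.87 Å (bond order 0.37).

There the two forming bonds have come 32% of their way on the mean; in its class, 342 steps computed alike, the median is 34% and eight of ten lie between 29% and 41%: this step lies inside that span.

Up to a reaction energy of -30.7 kcal/mol, their median, these steps make up the more downhill half, with saddle points at a median of 32%; the other half at 36%: 4 points apart, the more downhill half the less far along, but step by step the tie is weak (a correlation of +0.33 between reaction energy and progress; under +0.50): in this class the two halves do not part clearly; this step is of the less downhill half.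

Beside two other classes computed alike, from the most downhill on, each with its median reaction energy and the median of how far the bonds have come at its saddle points: a 1,3-dipolar cycloaddition of a nitrile oxide to an alkyne, 118 steps: -76.2 kcal/mol, 18%; this step's class, 342 steps: -30.7 kcal/mol, 34%; an ester pyrolysis (syn elimination of an acid from a carboxylic or carbonic ester), 54 steps: +9.6 kcal/mol, 53%.

Eight of ten or more of the steps of this step's class keep within 7 points of its median; allow for as much on a next step of the class.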